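How far apart do two levels of calculation put the barrier of the step `CC(N)([NH2:7])[CH:4]1[O:3][CH:9]1C>>C[C@@]1(N)[NH2+:7][C@@H:9](C)[C@@H:4]1[O-:3]`, where does it stand in its class, and what is to be allowed for on a next step of that class? The steps of one class all share one pattern of changing bonds between the same elements; in this step a carbon-nitrogen bond forms and a carbon-oxygen bond breaks; the members are steps that start from one molecule, taken from two public data sets and computed anew. Of a structure only the changing bonds, and which of them have an atom in common, decide on membership; 10 non-hydrogen atoms is the largest member's size. C9 bears a methyl group and one hydrogen. C4 bears one hydrogen and a carbon that carries a methyl group and two amino groups. N7 is the nitrogen of one of those amino groups, bonded to that carbon. The reactant is an epoxide with no formal charge: its three-membered ring consists of two carbons and one oxygen. O3 bridges C4 and C9, which are bonded to each other. N7 lies one carbon away from C4, and C9 is the ring neighbour of C4. In the step, C9-N7 forms and C9-O3 breaks. The epoxide opens at its methyl-bearing carbon. The product holds a four-membered ring of three carbons and one nitrogen. That ring runs from N7 through C9 and C4 to the carbon with the methyl group and the remaining amino group. N7 now bears two hydrogens and a formal positive charge, C9 bears N7 where O3 stood, and O3 stands on C4 alone with a formal negative charge. Counted from the minimum at the reactant end of the path: electronic energies, gas phase, geometries from B3LYP-D3(BJ)/def2-SVP throughout. +4.1 kcal/mol: by so much this step's barrier moves from B3LYP-D3(BJ)/def2-SVP, 45.7 kcal/mol, to ωB97M-V/def2-TZVP, 49.8 kcal/mol. The 120 steps of its class computed alike show -0.6 kcal/mol in the median for that change, eight of ten between -2.1 kcal/mol and +3.6 kcal/mol: this step lies over the upper end of that span. A median move of -0.6 kcal/mol is less than the scatter around it: the allowance counts for more than the median; for a next step of this class computed alike, add the class's median to its barrier at B3LYP-D3(BJ)/def2-SVP and allow 4.2 kcal/mol either way for the barrier at ωB97M-V/def2-TZVP: it held in eight of ten or more of these steps. If nothing is added, this step's barrier at B3LYP-D3(BJ)/def2-SVP is 4.1 kcal/mol off the one at ωB97M-V/def2-TZVP; the sum with the median, 45.1 kcal/mol, is 4.7 kcal/mol off, outside the allowance; for this one step adding the median widens the miss. This step is itself among the 120 steps counted.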